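Begin at the reactant end of the path, before any bond has started to change, and look with me at what you have on the board. The step, with its reacting atoms labelled, is `CC(=O)N1[CH2:3][CH:1]=[C:4](C(C)=O)[CH2:6]1>>CC(=O)n1[cH:3][cH:1][c:4](C(C)=O)[cH:6]1.[H][H]`. As drawn, from left to right, this step is a loss of dihydrogen from a five-membered ring (a 1,4-elimination across the ring).

What is the ring on the left? Walk around it with me. Start at the ring nitrogen, go to C3, on to C1, then to C4, then to C6, and from C6 you are back at the nitrogen. That makes a ring of five atoms, one of them nitrogen.

What does each of these atoms carry? C3 and C6 are the two ring carbons bonded to the nitrogen. Each is a methylene carbon: H3 is one of the two hydrogens on C3, and H6 is one of the two hydrogens on C6. C1 and C4 share the one carbon-carbon double bond of the ring. C1 carries a single hydrogen. C4 carries an acetyl group, and C4 is bonded to C6. So one of the two carbons that give up a hydrogen has the acetyl-bearing carbon as its neighbour, while C3 has C1, with its plain hydrogen, as its neighbour. The ring nitrogen carries a second acetyl group, and it is bonded to both carbons that give up a hydrogen.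

Now, which bonds change? Count along the carbons from C3 through C1 and C4 to C6: that is a chain of four, and hydrogen goes from both of its ends. The bonds H3-C3 and C6-H6 break, and the new bond H3-H6 forms. That new bond is the whole of the small molecule on the right. And what happens inside the ring? C3-C1 rises to a double bond, C4-C6 rises to a double bond, and C1-C4 drops to a single bond. What stays as drawn? Both acetyl groups stay in place, one on the nitrogen and one on C4, and C3 and C6 each keep one hydrogen.

A bond's progress is the share made of its change in Wiberg bond order from end to end of the path; the energies, electronic, in the gas phase, at B3LYP-D3(BJ)/def2-SVP, count from the minimum at the reactant end of the path. This step's barrier is 57.5 kcal/mol and its reaction energy +13.8 kcal/mol. The saddle point has H3-H6 at 1.09 Å (bond order 0.40), H3-C3 at 1.52 Å (bond order 0.46) and C6-H6 at 1.49 Å (bond order 0.48). The 189 steps of its class, computed alike, have a median of 47% for how far the three forming and breaking bonds have come at the saddle point, and eight of ten lie between 45% and 55%; here it is 46% on the mean: this step lies at the lower edge of that span, within a point of its end. These steps split at their median reaction energy, +10.5 kcal/mol: the less uphill half has its saddle points at a median of 45%, the other half at 48%: in this class the bonds have come less far at the saddle points of the less uphill steps; this step is of the more uphill half. Three classes, computed alike and ordered by their median reaction energies, each with that median and, behind it, the median of how far the bonds have come at its saddle points: a [2+2] cycloaddition of a ketene with an alkyne to a cyclobutenone, 54 steps: -40.7 kcal/mol, 36%; a rearrangement of an isocyanide to a nitrile, 195 steps: -19.3 kcal/mol, 61%; this step's class, 189 steps: +10.5 kcal/mol, 47%. Eight of ten or more of the steps of this step's class keep within 8 points of its median; allow for as much on a next step of the class; less far the less uphill that next step is.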